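`C[S@@:8](=[O:3])[S:6][CH:7](C1CC1)C1CC1`

H7-O3 has to be made and H7-C7 and S6-S8 have to be broken in this reaction: `C[S@@:8](=[O:3])[S:6][CH:7](C1CC1)C1CC1>>C[S:8][OH:3].C1CC1[C:7](C1CC1)=[S:6]`. As drawn, from left to right, this step is a syn elimination of a thiosulfinate over five centres, giving a thiocarbonyl compound and a sulfenic acid.

The starting material, `C[S@@:8](=[O:3])[S:6][CH:7](C1CC1)C1CC1`, is one molecule with a pair of bonded sulfur atoms in it. S8 is the sulfur that bears oxygen: it carries a methyl group, O3 on a drawn double bond, and S6, and it is drawn as a stereocentre with a defined configuration. S6 is the other sulfur, joined by single bonds to S8 and to C7. C7 carries two cyclopropyl rings and H7, the one hydrogen on that carbon.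

The product side has two separate molecules. One is `C[S:8][OH:3]`, the sulfenic acid, in which the former H7 sits on O3. S8-O3 drops to a single bond. With S6 gone, S8 bears the methyl group and O3 and is a stereocentre no more. The other is `[S:6]=[C:7](C1CC1)C1CC1`, the thiocarbonyl compound, in which S6 is the sulfur of the thiocarbonyl group. C7-S6 rises to a double bond. The reacting atoms H7, O3, S8, S6 and C7 form a ring of five atoms at the transition state.

Everything here is at B3LYP-D3(BJ)/def2-SVP in the gas phase, the geometries and harmonic frequencies too; the class is one in which one molecule becomes two; a reaction energy here is the product side's energy less the reactant side's, taken between the separate, relaxed molecules of the two sides. A correction of -1.9 kcal/mol leads from this step's reaction energy of 3.9 kcal/mol in electronic energy to 2.0 kcal/mol with zero-point energy. Zero-point energy is what vibrations hold even at absolute zero; two molecules made from one have fewer vibrations together than the one had. For the 8,144 computed steps of whatever class in which one molecule becomes two, the largest with 24 non-hydrogen atoms, the corrections have their median at -3.8 kcal/mol; -5.0 kcal/mol to -2.4 kcal/mol holds four in five; where no class is known, take 3.8 kcal/mol off the electronic reaction energy and keep a margin of 1.4 kcal/mol. -2.5 kcal/mol is the median correction of 83 counted steps of this one class; four in five of them lie from -2.8 kcal/mol to -2.0 kcal/mol; the step told here stands over that range. For a further step of the class: take 2.5 kcal/mol off its electronic reaction energy to obtain the one with zero-point energy; margin 0.5 kcal/mol, that range's farthest reach from its median; a margin here is on the correction alone, not on the reaction energy's own accuracy. On this step, by the count of molecules alone, 3.9 kcal/mol less 3.8 kcal/mol gives 0.1 kcal/mol, 1.9 kcal/mol from the computed 2.0 kcal/mol: outside the count's margin of 1.4 kcal/mol. With the class's median instead, 3.9 kcal/mol less 2.5 kcal/mol makes 1.4 kcal/mol, 0.6 kcal/mol away from the computed 2.0 kcal/mol, outside the class's margin of 0.5 kcal/mol; here the class's rule comes nearer. Oxidised sulfur needs a larger basis than def2-SVP. With the geometries unchanged, a better level, ωB97M-V/def2-TZVP, gives this step an electronic reaction energy of +11.0 kcal/mol.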